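In `CC(C)[c:8]1nc[cH:7][n:1][n:3]1.c1coc([C:5]#[CH:2])c1>>CC(C)[c:8]1nc[cH:7][c:5](-c2ccco2)[cH:2]1.[N:1]#[N:3]`, two bonds have to be made, C8-C2 and C7-C5, and two have to be broken, C8-N3 and N1-C7. The six-membered ring of `CC(C)[c:8]1nc[cH:7][n:1][n:3]1` has three nitrogen atoms, with N1 and N3 bonded to each other; C8 bears the isopropyl group and is bonded to N3, while C7 carries a hydrogen and is bonded to N1. In `[CH:2]#[C:5]c1ccco1`, C5 bears the furan ring and C2 bears a hydrogen. C8 and C7 flank the pair N3 and N1; C8 takes C2 and C7 takes C5. The pair N1 and N3 leaves as `N#N`, and what remains closes a new six-membered ring with one nitrogen atom, `CC(C)[c:8]1[cH:2][c:5](-c2ccco2)[cH:7]cn1`, with the furan ring on C5 and the isopropyl group on C8.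

As drawn, from left to right, this step is a Diels-Alder reaction of a triazine or pyridazine with an alkyne in which dinitrogen leaves in the same kinetic step. From the saddle point the path followed at this level leads down to the aromatic ring and dinitrogen and passes the bicyclic adduct's geometry without stopping at a minimum.

The saddle point and the minima on both sides were optimised at B3LYP-D3(BJ)/def2-SVP in the gas phase, and every other level named below is a single point on those geometries. How high is the barrier at that level, what reaction energy stands beside it, and how far do both numbers differ from one level to another? Throughout, energies are given in electronic energy at B3LYP-D3(BJ)/def2-SVP in the gas phase and a barrier is counted from the separated molecules, unless something else is named.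

The calculation gives a barrier of 19.1 kcal/mol at B3LYP-D3(BJ)/def2-SVP in the gas phase, in electronic energy, above the separated molecules. The overall change from the two reactants to the two products comes to a reaction energy of -100.2 kcal/mol at B3LYP-D3(BJ)/def2-SVP in the gas phase, in electronic energy, between the separate, relaxed molecules of the two sides.

The other levels are taken by their names, one functional after another and one basis set after another. Next comes a barrier of 27.7 kcal/mol at B3LYP/6-31G(d)//B3LYP-D3(BJ)/def2-SVP in the gas phase, in electronic energy, above the separated molecules, and beside it stands a reaction energy of -96.6 kcal/mol at B3LYP/6-31G(d)//B3LYP-D3(BJ)/def2-SVP in the gas phase, in electronic energy, between the separate, relaxed molecules of the two sides. From B3LYP-D3(BJ)/def2-SVP to B3LYP/6-31G(d)//B3LYP-D3(BJ)/def2-SVP the barrier, counted from the separated molecules, rises by 8.6 kcal/mol; both barriers are in electronic energy in the gas phase.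

The following level changes only the basis set of the level of the geometries. It yields a barrier of 22.9 kcal/mol at B3LYP-D3(BJ)/def2-TZVP//B3LYP-D3(BJ)/def2-SVP in the gas phase, in electronic energy, above the separated molecules, paired with a reaction energy of -99.1 kcal/mol at B3LYP-D3(BJ)/def2-TZVP//B3LYP-D3(BJ)/def2-SVP in the gas phase, in electronic energy, between the separate, relaxed molecules of the two sides. From B3LYP-D3(BJ)/def2-SVP to B3LYP-D3(BJ)/def2-TZVP//B3LYP-D3(BJ)/def2-SVP the barrier, counted from the separated molecules, rises by 3.8 kcal/mol; both barriers are in electronic energy in the gas phase.

Another functional is the next question. With it come a barrier of 21.6 kcal/mol at M06-2X/6-311+G(d,p)//B3LYP-D3(BJ)/def2-SVP in the gas phase, in electronic energy, above the separated molecules and a reaction energy of -101.5 kcal/mol at M06-2X/6-311+G(d,p)//B3LYP-D3(BJ)/def2-SVP in the gas phase, in electronic energy, between the separate, relaxed molecules of the two sides. From B3LYP-D3(BJ)/def2-SVP to M06-2X/6-311+G(d,p)//B3LYP-D3(BJ)/def2-SVP the barrier, counted from the separated molecules, rises by 2.5 kcal/mol; both barriers are in electronic energy in the gas phase.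

Two levels remain, which share one functional and differ in basis set. The first of them yields a barrier of 24.6 kcal/mol at ωB97X-D/6-311+G(d,p)//B3LYP-D3(BJ)/def2-SVP in the gas phase, in electronic energy, above the separated molecules, paired with a reaction energy of -101.3 kcal/mol at ωB97X-D/6-311+G(d,p)//B3LYP-D3(BJ)/def2-SVP in the gas phase, in electronic energy, between the separate, relaxed molecules of the two sides. From B3LYP-D3(BJ)/def2-SVP to ωB97X-D/6-311+G(d,p)//B3LYP-D3(BJ)/def2-SVP the barrier, counted from the separated molecules, rises by 5.5 kcal/mol; both barriers are in electronic energy in the gas phase. The second yields a barrier of 26.3 kcal/mol at ωB97X-D/def2-TZVP//B3LYP-D3(BJ)/def2-SVP in the gas phase, in electronic energy, above the separated molecules, paired with a reaction energy of -101.5 kcal/mol at ωB97X-D/def2-TZVP//B3LYP-D3(BJ)/def2-SVP in the gas phase, in electronic energy, between the separate, relaxed molecules of the two sides. From B3LYP-D3(BJ)/def2-SVP to ωB97X-D/def2-TZVP//B3LYP-D3(BJ)/def2-SVP the barrier, counted from the separated molecules, rises by 7.2 kcal/mol; both barriers are in electronic energy in the gas phase.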